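`Fc1cccc([C:3]([CH2:6][CH2:5][CH:8]=[CH2:7])=[CH2:4])c1`

I start with the ring of six reacting atoms at the saddle point: C3, C4, C7, C8, C5, C6. I trace it in `Fc1cccc([C:3]([CH2:6][CH2:5][CH:8]=[CH2:7])=[CH2:4])c1`. C3 carries the fluorophenyl group and a double bond to C4. From C3 a chain runs through C6 and C5 to C8. C8 holds a double bond to C7. That is all I need.

Now the bonds. C7-C4 forms. C5-C6 breaks. C3-C4 drops to a single bond and C6-C3 rises to a double bond. C7-C8 drops to a single bond and C8-C5 rises to a double bond. I write down what is left: `Fc1cccc([C:3](=[CH2:6])[CH2:4][CH2:7][CH:8]=[CH2:5])c1`. Strip the labels and I get `C=CCCC(=C)c1cccc(F)c1`, the very string I began with. The shape of the ring at the saddle point is a chair. The geometries come from B3LYP-D3(BJ)/def2-SVP, saddle point and both minima alike. All other levels are single points on those structures.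

What is open? How high is the barrier? And how does the number differ when I change the level on the same structures?

I need a convention before any energy: barriers are counted from the reactant at its lowest located minimum; unless something else is named they are given in electronic energy, in the gas phase, at B3LYP-D3(BJ)/def2-SVP.

Shifts come ahead of the barriers. I take away the dispersion term and keep the basis set: set against B3LYP-D3(BJ)/def2-SVP, B3LYP/def2-SVP//B3LYP-D3(BJ)/def2-SVP raises the barrier, counted from the reactant at its lowest located minimum, by 1.2 kcal/mol, both in electronic energy in the gas phase. I put the term back and take the triple-zeta basis set: set against B3LYP-D3(BJ)/def2-SVP, B3LYP-D3(BJ)/def2-TZVP//B3LYP-D3(BJ)/def2-SVP raises the barrier, counted from the reactant at its lowest located minimum, by 1.6 kcal/mol, both in electronic energy in the gas phase. On to the next family of levels: set against B3LYP-D3(BJ)/def2-SVP, M06-2X/6-311+G(d,p)//B3LYP-D3(BJ)/def2-SVP raises the barrier, counted from the reactant at its lowest located minimum, by 3.2 kcal/mol, both in electronic energy in the gas phase. Its second basis set: set against B3LYP-D3(BJ)/def2-SVP, M06-2X/def2-TZVP//B3LYP-D3(BJ)/def2-SVP raises the barrier, counted from the reactant at its lowest located minimum, by 3.8 kcal/mol, both in electronic energy in the gas phase. One level remains: set against B3LYP-D3(BJ)/def2-SVP, PBE0-D3(BJ)/def2-TZVP//B3LYP-D3(BJ)/def2-SVP lowers the barrier, counted from the reactant at its lowest located minimum, by 1.7 kcal/mol, both in electronic energy in the gas phase.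

Now the barriers themselves, in the same order. Written out level by level, the barrier in electronic energy above the reactant at its lowest located minimum in the gas phase, always with the saddle point and the minima on both sides as optimised at B3LYP-D3(BJ)/def2-SVP, comes to 29.7 kcal/mol at B3LYP-D3(BJ)/def2-SVP, 30.9 kcal/mol at B3LYP/def2-SVP, 31.3 kcal/mol at B3LYP-D3(BJ)/def2-TZVP, 32.9 kcal/mol at M06-2X/6-311+G(d,p), 33.5 kcal/mol at M06-2X/def2-TZVP and 28.0 kcal/mol at PBE0-D3(BJ)/def2-TZVP.

Reaction energies get their own paragraph. Both sides are the same molecule as drawn. What do the relaxed minima give? At the geometry's own level I find a reaction energy in electronic energy between the separate, relaxed molecules of the two sides at B3LYP-D3(BJ)/def2-SVP in the gas phase that comes to -0.1 kcal/mol. For the dispersion-free single point the calculation has a reaction energy in electronic energy between the separate, relaxed molecules of the two sides at B3LYP/def2-SVP//B3LYP-D3(BJ)/def2-SVP in the gas phase that comes to 0.0 kcal/mol.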